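Read this drawing with me, and watch the groups beside the reacting atoms: `C[C:8]1=[CH:2][CH2:10][CH:6]=[C:4](c2cc(F)cc(F)c2)[CH2:7]1>>C[c:8]1[cH:2][cH:10][cH:6][c:4](-c2cc(F)cc(F)c2)[cH:7]1.[H][H]`. As drawn, from left to right, this step is a loss of dihydrogen from a cyclohexa-1,4-diene to an arene. What does the reactant `C[C:8]1=[CH:2][CH2:10][CH:6]=[C:4](c2cc(F)cc(F)c2)[CH2:7]1` hold? It is a six-membered carbon ring with two double bonds, C2-C8 and C4-C6. Where are the hydrogens that leave? One, H7, sits on C7, and the other, H10, sits on C10. Each of these two carbons is a ring methylene carbon bearing two hydrogens, and they stand opposite each other in the ring. What flanks C7? On one side lies C8, which bears a methyl group, and on the other lies C4, which bears a phenyl ring with a fluorine atom at each meta position. C10 has the ring carbons C2 and C6 as neighbours, and each of those bears one hydrogen and no other group. Now the changes. The C7-H7 and H10-C10 bonds break, and the H10-H7 bond forms in the same step, giving the dihydrogen molecule `[H][H]`. Around the ring, C10-C2, C10-C6, C8-C7 and C7-C4, drawn single in the reactant, gain double-bond character. What is new in `C[c:8]1[cH:2][cH:10][cH:6][c:4](-c2cc(F)cc(F)c2)[cH:7]1`? A benzene ring, which takes in C2-C8 and C4-C6 as ring bonds, and in which C7 and C10 each bear a single hydrogen. Barriers from the reactant at its lowest located minimum, in electronic energy, in the gas phase, on geometries optimised at B3LYP-D3(BJ)/def2-SVP. 46.5 kcal/mol at B3LYP-D3(BJ)/def2-SVP, 46.8 kcal/mol at B3LYP-D3(BJ)/def2-TZVP: this step's barrier moves by +0.3 kcal/mol between the two. The 100 steps of its class computed alike show +0.4 kcal/mol in the median for that change, eight of ten between +0.2 kcal/mol and +0.6 kcal/mol: this step lies inside that span. Take the barrier at B3LYP-D3(BJ)/def2-SVP of a next step computed alike and add the median of its class; the barrier at B3LYP-D3(BJ)/def2-TZVP should lie within 0.2 kcal/mol of that: the sum lay that near in eight of ten or more of the steps counted. On this step itself the barrier at B3LYP-D3(BJ)/def2-SVP lies 0.3 kcal/mol from the one at B3LYP-D3(BJ)/def2-TZVP; the median added brings it to 46.9 kcal/mol, 0.1 kcal/mol away: within the allowance. The 100 steps counted include this step.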